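`CO[C:2](=[CH2:1])[N-:4][N+:8]#[C:7]c1cccc(C#N)c1`

At the reactant end of the path the chain is open, and C7 and C1 stand unbonded. The reaction as drawn is `CO[C:2](=[CH2:1])[N-:4][N+:8]#[C:7]c1cccc(C#N)c1>>CO[C:2]1=[N:4][N:8]=[C:7](c2cccc(C#N)c2)[CH2:1]1`. As drawn, from left to right, this step is a 1,5-electrocyclisation of an N-vinyl nitrile imine.

Reading the left side from the methoxy group, C2 carries that group, holds a double bond to the methylene carbon C1 and a single bond to N4, which bears the formal negative charge. N4 is bonded to N8, which bears the formal positive charge, and N8 is joined by a triple bond to C7. C7 carries a benzene ring whose cyano group stands meta to the point of attachment. The right side carries no formal charge. The product holds a five-membered ring of three carbons and two nitrogens. Going round it, the ring atoms are C1, C2, N4, N8 and C7, and C7 is joined back to C1, so the ring closes through C7-C1, the one bond that forms. Both C1 and C7 belong to one chain, so the closure joins two ends of a single molecule. As drawn, C2-C1 drops to a single bond and N4-C2 rises to a double bond, while C7-N8 is triple on the left and double on the right. The two hydrogens stay on C1, the methoxy group stays on C2, and the benzene ring stays on C7.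

By bond order is meant the Wiberg bond order in the IAO basis. The setting, unless another is named: electronic energy, B3LYP-D3(BJ)/def2-SVP, the gas phase, with a barrier measured from the minimum at the reactant end of the path.

The bond to look at is C7-C1. 25% of the way along the stretch of the path in which the bonds change, the electronic energy at B3LYP-D3(BJ)/def2-SVP in the gas phase lies 13.0 kcal/mol above the minimum at the reactant end of the path; C7-C1 measures 2.54 Å (bond order 0.26). Where does the transition state lie? The transition state is reached at 28% of the stretch of the path in which the bonds change. How high is the barrier to closing C7-C1? The climb comes out as a 13.0 kcal/mol barrier at B3LYP-D3(BJ)/def2-SVP in the gas phase, in electronic energy, above the minimum at the reactant end of the path. Beside it stands a 10.3 kcal/mol barrier at ωB97M-V/def2-TZVP//B3LYP-D3(BJ)/def2-SVP in the gas phase, in electronic energy, above the minimum at the reactant end of the path. How far has the bond change come at the transition state? Judged by how far the bond change has come at the transition state, 24% (under 40% early, over 60% late), the transition state is early; the per cent of the stretch says where it lies on the way, which is another measure. Along the path the bonds change in one stage. At what point of the stretch has C7-C1 made its change by half? C7-C1 has made half of its change by 48% of the stretch of the path in which the bonds change.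

Attention stays on C7-C1. 99% of the way along the stretch of the path in which the bonds change, the electronic energy at B3LYP-D3(BJ)/def2-SVP in the gas phase lies 29.4 kcal/mol below the minimum at the reactant end of the path; C7-C1 measures 1.67 Å (bond order 0.96). From the point at 99% of that stretch the energy has 18.1 kcal/mol yet to fall to the minimum at the product end of the path. The calculated step has a -47.5 kcal/mol reaction energy at B3LYP-D3(BJ)/def2-SVP in the gas phase, in electronic energy, between the minima at the two ends of the path. This step's reaction energy is better taken from ωB97M-V/def2-TZVP, which on the same geometries gives -59.0 kcal/mol.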